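A: Look at what sits on the reacting atoms in `C[S@:3](=O)[O:5][CH2:7][C:4]#[C:1]C1CC1>>C[S@:3](=O)(=[O:5])[C:1](C1CC1)=[C:4]=[CH2:7]`. S3 carries a methyl group and an oxygen besides O5, O5 joins S3 to the methylene carbon C7, C7 stands on the alkyne carbon C4, and the other alkyne carbon C1 bears a cyclopropyl group.

B: What has to change between the two sides?

A: C1-S3 forms and C7-O5 breaks. C4-C7 rises to a double bond, O5-S3 rises to a double bond, and C1-C4 drops from a triple to a double bond. At the transition state, S3, O5, C7, C4 and C1 form a ring of five atoms. As drawn, from left to right, this step is a [2,3] rearrangement of a propargyl sulfinate to an allenyl sulfone.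

B: What would one expect from these structures alone?

A: The forecaster pictured one cyclic event with the electrons moving around the ring. It reasoned that no charge separation was needed. Breaking the carbon-oxygen single bond should be costly. The forecaster argued that forming a strong carbon-sulfur bond in the same motion would compensate for that cost. It thought that the sulfur lone pair would be a good nucleophile toward C1. The cyclopropyl group should be a mild donor, and the forecaster thought it would not hinder sulfur.

B: And the energy of the whole step?

A: The forecaster reasoned that turning a sulfinate into a sulfone would be a large driving force. Sulfur would trade a weak sulfur-oxygen single bond for a carbon-sulfur bond and a second sulfur-oxygen double bond. The forecaster thought the change from alkyne to allene would cost little. The product should lie below the reactant.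

B: How high is the climb, then?

A: One convention for all that comes: the level is ωB97M-V/def2-TZVP//B3LYP-D3(BJ)/def2-SVP in the gas phase and the energies are given in electronic energy, unless something else is named; a barrier is counted from the reactant at its lowest located minimum. The saddle point has a barrier in electronic energy above the reactant at its lowest located minimum at ωB97M-V/def2-TZVP//B3LYP-D3(BJ)/def2-SVP in the gas phase that comes to 34.3 kcal/mol. The blind forecast of 27.0 kcal/mol for the barrier in electronic energy above the reactant at its lowest located minimum at ωB97M-V/def2-TZVP//B3LYP-D3(BJ)/def2-SVP in the gas phase came out 7.3 kcal/mol too low.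

B: Where else can the count start?

A: The path itself starts at a minimum of its own, and counting from there the calculation has a barrier in electronic energy above the minimum at the reactant end of the path at ωB97M-V/def2-TZVP//B3LYP-D3(BJ)/def2-SVP in the gas phase that comes to 33.1 kcal/mol.

B: And with the geometries kept and the level changed?

A: With the saddle point and the minima on both sides kept as optimised at B3LYP-D3(BJ)/def2-SVP, the barrier in electronic energy above the reactant at its lowest located minimum in the gas phase comes to 34.3 kcal/mol at B3LYP-D3(BJ)/def2-SVP, 40.7 kcal/mol at M06-2X/6-31G(d), 35.3 kcal/mol at PBE0-D3(BJ)/def2-SVP, 34.1 kcal/mol at ωB97X-D/def2-TZVP and 34.3 kcal/mol at ωB97M-V/def2-TZVP.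

B: What do two of those shifts look like, set against the geometry's own level?

A: Take them in turn: in electronic energy in the gas phase, the change from B3LYP-D3(BJ)/def2-SVP to M06-2X/6-31G(d)//B3LYP-D3(BJ)/def2-SVP raises the barrier, counted from the reactant at its lowest located minimum, by 6.4 kcal/mol. Next, in electronic energy in the gas phase, the change from B3LYP-D3(BJ)/def2-SVP to ωB97X-D/def2-TZVP//B3LYP-D3(BJ)/def2-SVP moves the barrier, counted from the reactant at its lowest located minimum, by 0.2 kcal/mol, which counts as about the same.

B: Where does the step lead?

A: The path ends with a -12.1 kcal/mol reaction energy in electronic energy between the minima at the two ends of the path at ωB97M-V/def2-TZVP//B3LYP-D3(BJ)/def2-SVP in the gas phase. The geometry's own level gives a 1.9 kcal/mol reaction energy in electronic energy between the minima at the two ends of the path at B3LYP-D3(BJ)/def2-SVP in the gas phase. The two sides show a -12.0 kcal/mol reaction energy in electronic energy between the separate, relaxed molecules of the two sides at ωB97M-V/def2-TZVP//B3LYP-D3(BJ)/def2-SVP in the gas phase. The blind forecast of -29.0 kcal/mol for the reaction energy in electronic energy between the separate, relaxed molecules of the two sides at ωB97M-V/def2-TZVP//B3LYP-D3(BJ)/def2-SVP in the gas phase came out 17.0 kcal/mol too low.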